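What can you tell me about the barrier of this step, and what should I allow for on a next step of its kind? Let us begin with the drawing: `CC[CH2:4][C:6](C)(C)[Se@:8](C)=[O:1]>>CC[CH:4]=[C:6](C)C.C[Se:8][OH:1]`. C6 bears two methyl groups and Se8, and Se8 carries a methyl group and the doubly bonded O1. C4, the neighbour of C6, is a methylene carbon with an ethyl group, and one of its two hydrogens is H4. As drawn, from left to right, this step is a selenoxide syn elimination. The C4-H4 bond breaks, H4 forms the new H4-O1 bond, and the C6-Se8 bond breaks in the same step. C4-C6 rises to a double bond in `CC[CH:4]=[C:6](C)C`, where C4 bears the ethyl group and one hydrogen. In `C[Se:8][OH:1]`, O1 bears the former H4 and a single bond to Se8. On geometries from B3LYP-D3(BJ)/def2-SVP throughout: electronic energies in the gas phase, with barriers from the reactant at its lowest located minimum. This step's barrier is 16.5 kcal/mol at B3LYP/def2-SVP and 17.0 kcal/mol at B3LYP-D3(BJ)/def2-SVP: it moves by +0.5 kcal/mol. The median move among 151 steps of its class computed alike is +0.8 kcal/mol; the middle eight tenths reach from +0.1 kcal/mol to +1.9 kcal/mol: this step lies inside that span. A median move of +0.8 kcal/mol is less than the scatter around it: the allowance counts for more than the median; the barrier at B3LYP-D3(BJ)/def2-SVP of a next step computed alike is estimated by its barrier at B3LYP/def2-SVP with the class's median added, give or take 1.1 kcal/mol: the sum lay that near in eight of ten or more of the steps counted. If nothing is added, this step's barrier at B3LYP/def2-SVP is 0.5 kcal/mol off the one at B3LYP-D3(BJ)/def2-SVP; the median puts the sum at 17.3 kcal/mol, a distance of 0.3 kcal/mol: within the allowance. This step belongs to the 151 steps counted. With the geometries unchanged, a better level, ωB97M-V/def2-TZVP, gives this step a barrier of 25.1 kcal/mol.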